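`Cl[C:9]#[N+:4][O-:6].CC(C)N(C)[C:7]#[N:3]`

Which bonds have to be made, and which broken, among C9, N4, O6, C7 and N3? Read the labelled reaction: `Cl[C:9]#[N+:4][O-:6].CC(C)N(C)[C:7]#[N:3]>>CC(C)N(C)[c:7]1[o:6][n:4][c:9](Cl)[n:3]1`. As drawn, from left to right, this step is a 1,3-dipolar cycloaddition of a nitrile oxide to a nitrile.

You have two molecules on the left. One is the nitrile oxide, `[O-:6][N+:4]#[C:9]Cl`: a chain of four heavy atoms, with chlorine on C9, C9 triple-bonded to N4, and N4 bonded to O6. What about charges? N4 carries a formal plus charge and O6 a formal minus charge. The other is the nitrile, `CC(C)N(C)[C:7]#[N:3]`, where C7 is triple-bonded to N3. What else sits on C7? An amine nitrogen, and that nitrogen bears one methyl group and one isopropyl group.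

On the right you have one neutral molecule, `CC(C)N(C)[c:7]1[n:3][c:9](Cl)[n:4][o:6]1`, with a five-membered ring that runs C7, O6, N4, C9, N3. What is new there? C9-N3 forms, joining the carbon of the nitrile oxide to the nitrile nitrogen, and O6-C7 forms, joining the oxygen to the nitrile carbon. What is gone? No atom leaves a bonded partner, but you lose both triple bonds: C9-N4 and N3-C7 each stand in the ring as double bonds. The two formal charges are gone as well.

The geometries come from B3LYP-D3(BJ)/def2-SVP and stay the same at both levels; the comparison is of electronic energies in the gas phase; reaction energies are differences between the separate, relaxed molecules of the two sides. The reaction energy of this step is -72.9 kcal/mol at B3LYP-D3(BJ)/def2-SVP, -67.0 kcal/mol at B3LYP-D3(BJ)/def2-TZVP; the shift is +5.9 kcal/mol. Among the 66 steps counted for this class, the same change of level shifts the reaction energy by +5.7 kcal/mol in the median, by +4.7 kcal/mol to +6.2 kcal/mol in eight of ten; this step, one of those counted, lies inside that span. For a further step of this class, the reaction energy at B3LYP-D3(BJ)/def2-TZVP is estimated as the one at B3LYP-D3(BJ)/def2-SVP plus 5.7 kcal/mol, give or take 1.0 kcal/mol, that span's farthest reach from its median; such a margin covers the move from one level to the other and says nothing of the error left at the second. For this step the rule yields -72.9 kcal/mol plus 5.7 kcal/mol, that is -67.2 kcal/mol; at B3LYP-D3(BJ)/def2-TZVP the calculation gives -67.0 kcal/mol, 0.2 kcal/mol away, inside the margin.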